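The forecaster could see the drawn structures, the list of bonds that change and the setting of the calculation; it could see no length, no bond order and no energy. The reactant is `C#CCC(N)(O)C(=O)O`, labelled `C#[C:2][CH2:1][C:7](N)(O)[C:8](=O)O`. Its carbon C7 bears an amino group, a hydroxyl group, the carboxyl carbon C8 and the methylene carbon C1, and C1 is bonded in turn to the alkyne carbon C2. The products are `[CH2:1]=[C:7](N)O` and `C#[C:2][C:8](=O)O`. Set side by side, the drawings require that C7-C8 breaks, that C1-C2 breaks and that C8-C2 forms, while C7-C1 rises to a double bond. The four reacting atoms C7, C8, C2 and C1 make up a ring of four atoms at the transition state.

From this the forecaster reasoned that a four-centre shift should be intrinsically costly. It pictured the carboxyl carbon bridging two carbons with poor orbital overlap, and it thought that no hydrogen could be handed over to ease the arrangement. The forecaster expected some help from the substituents. In the forecaster's view the amino and hydroxyl groups would feed electron density into the developing double bond, and the carbonyl of the migrating group would take up density at the bridging carbon. The alkyne carbon was thought to be a good acceptor for the incoming carbon. The forecaster therefore expected a barrier of the kind it associated with forbidden four-centre shifts, and it guessed a value somewhat reduced on account of the donor groups. For the geometry it expected both the breaking bond to C8 and the forming bond to C8 to be stretched beyond an ordinary single bond. The forecaster reasoned that the forming bond should be the longer of the two since breaking would be somewhat advanced. It judged making and breaking to be roughly balanced, and it guessed a central transition state.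

The RGD1 data set reports no path followed from this saddle point at a DFT level; it assigned the saddle point to this reaction with a trained classifier. The saddle point and the energies are the set's: electronic energies at B3LYP-D3/TZVP in the gas phase, each side as the set optimised it, each molecule on its own. Ours, at B3LYP-D3(BJ)/def2-SVP on the set's geometries, are the bond orders (Wiberg, IAO basis) and the IAO charges.

Geometry comes before energy. For the bond from the carboxyl carbon to the alkyne carbon, the optimised saddle point has C8-C2 at 1.60 Å at the transition state. On this distance, the forecast of 2.20 Å for C8-C2 was 0.60 Å too long. The bond that ties the carboxyl carbon to the substituted carbon appears there as C7-C8 at 1.78 Å. The forecast of 2.10 Å for C7-C8 was 0.32 Å too long. The guess that the forming bond would be the longer of the two did not hold. The third bond of the ring is found as C1-C2 at 1.90 Å.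

The bond orders describe the same picture in another measure. The analysis assigns C8-C2 with a bond order of 0.76, C7-C8 with a bond order of 0.59 and C1-C2 with a bond order of 0.47. The remaining edge of the ring is C7-C1 with a bond order of 1.12. Expressed as shares of each bond's change between reactant and products, C8-C2 has made 74% of its change in bond order, and C7-C8 has made 34% of its change in bond order. For the methylene-alkyne bond, C1-C2 has made 56% of its change in bond order. Making thus runs ahead of breaking, whereas the forecaster had expected a rough balance with breaking somewhat advanced. Over the set, the three forming and breaking bonds have made 54% of their change in bond order on average. The spread among the individual bonds is summarised by a synchronicity of 0.81 at the transition state. As to where the saddle point stands between the two sides, the blind forecast that the transition state would be central holds: this is a central transition state.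

The energies remain. The fragmentation into two molecules has a 22.7 kcal/mol reaction energy. For the back reaction the data set implies a reverse barrier above the separate products that comes to 74.3 kcal/mol. In the forward direction the saddle point corresponds to a barrier of 97.1 kcal/mol above the reactant. Against this figure, the blind forecast of 57.0 kcal/mol for the barrier was 40.1 kcal/mol too low.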